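The reacting atoms of this step sit along one chain, and the groups on them can be read from the drawing: `C[N+:4](=[CH2:6])[CH-:5]/[CH:1]=[C:3](/C(F)(F)F)[CH3:2]>>C[N:4]([CH3:6])/[CH:5]=[CH:1]\[C:3](C(F)(F)F)=[CH2:2]`. On the left, C2 is a methyl carbon; it carries H2 and is joined to C3. C3 also bears the trifluoromethyl group and is double-bonded to C1, a carbon with one hydrogen. C1 is joined by a single bond to C5, which carries the formal negative charge and one hydrogen of its own. C5 is bonded to N4, the nitrogen with the formal positive charge, and N4 bears a methyl group and is double-bonded to the methylene carbon C6. On the right, N4 is neutral and carries two methyl groups, one of them being C6 with the former H2 on it, and the trifluoromethyl group is still on C3.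

As drawn, from left to right, this step is a [1,6] shift of hydrogen from a methyl group, cis to the dipole on the far carbon of the vinyl group, to the methylene end of a vinyl azomethine ylide, giving an N-methyl-1-aminodiene.

H2 is the one atom that changes its partner: H2-C2 breaks and H2-C6 forms. C2-C3 rises to a double bond, and C1-C5 rises to a double bond. C3-C1 drops to a single bond, and N4-C6 drops to a single bond. The two carbons that exchange H2 stand at opposite ends of the chain, with C3, C1, C5 and N4 between them.

The drawing alone leaves the height of the climb and the place of the transition state open. Unless something else is named, barriers are counted from the minimum at the reactant end of the path and given in electronic energy, in the gas phase, at B3LYP-D3(BJ)/def2-SVP. Bond orders are Wiberg bond orders in the IAO basis. The path has a single stage.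

How high is the barrier for the passage of H2 from C2 to C6? The calculation gives a barrier of 4.2 kcal/mol at B3LYP-D3(BJ)/def2-SVP in the gas phase, in electronic energy, above the minimum at the reactant end of the path. Beside it stands a barrier of 7.0 kcal/mol at ωB97M-V/def2-TZVP//B3LYP-D3(BJ)/def2-SVP in the gas phase, in electronic energy, above the minimum at the reactant end of the path.

Where on the path does the transition state lie? The transition state is reached at 43% of the stretch of the path in which the bonds change. The bonds to look at there are H2-C6 and H2-C2: the point at 43% of the stretch of the path in which the bonds change has an electronic energy at B3LYP-D3(BJ)/def2-SVP in the gas phase of 4.2 kcal/mol above the minimum at the reactant end of the path, with 1.50 Å for H2-C6 (bond order 0.36), 1.28 Å for H2-C2 (0.57). Does that structure count as early or late by its bond orders? At the transition state the two forming and breaking bonds stand, on average, at 36% of their change in bond order; under 40% counts as early and over 60% as late, so it is early; the per cent of the stretch measures something else, the place on the way.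

Then the bonds to look at are again H2-C6 and H2-C2: the point at 95% of the stretch of the path in which the bonds change has an electronic energy at B3LYP-D3(BJ)/def2-SVP in the gas phase of 13.7 kcal/mol below the minimum at the reactant end of the path, with 1.11 Å for H2-C6 (bond order 0.88), 1.93 Å for H2-C2 (0.06). The point at 95% of that stretch is not the path's end: its energy stands 6.4 kcal/mol above the minimum at the product end of the path. The step has a reaction energy of -20.1 kcal/mol at B3LYP-D3(BJ)/def2-SVP in the gas phase, in electronic energy, between the minima at the two ends of the path.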